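`C[C:9](=O)[O:2]/[CH:3]=[C:7](/CC#N)[C:1](C)=[O:6]>>C[C:9](=O)[O:6]/[C:1](C)=[C:7](/CC#N)[CH:3]=[O:2]`

`C[C:9](=O)[O:2]/[CH:3]=[C:7](/OC(F)(F)F)[C:1](C)=[O:6]>>C[C:9](=O)[O:6]/[C:1](C)=[C:7](/OC(F)(F)F)[CH:3]=[O:2]`

As drawn, from left to right, either reaction is a 1,5-shift of an acyl group between the two oxygens of an enol ester of a 1,3-dicarbonyl compound.

One change separates the two: the group on C7, cyanomethyl in the cyanomethyl member and trifluoromethoxy in the trifluoromethoxy member. In the cyanomethyl member a methylene carbon is bonded to C7 and carries the cyano group; in the trifluoromethoxy member an oxygen is bonded to C7 and carries the trifluoromethyl group. The rest is shared. Each reactant is an enol ester: an acetyl group with carbonyl carbon C9 sits on O2, O2 is bonded to C3, C3 bears one hydrogen and is double-bonded to C7. C7 also holds C1, the carbonyl carbon of a methyl ketone with O6 as its oxygen. In both members O6-C9 forms and O2-C9 breaks. Along the chain from O2 to O6, C3-O2 rises to a double bond, C7-C3 drops to a single bond, C1-C7 rises to a double bond and O6-C1 drops to a single bond. The changed group sits on C7, the middle carbon of that chain: C7 keeps all its neighbours, and the group's own bonds stay as drawn. Each product is an enol ester too, with the acetyl group on O6, C1 carrying its methyl group and double-bonded to C7, and C3 an aldehyde carbon with O2 as its oxygen.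

The barriers are told at B3LYP-D3(BJ)/def2-SVP, in the gas phase, all of them; the zero of both barriers is the reactant at its lowest located minimum; which barrier is the lower is said only for gaps over 1.0 kcal/mol; each structure is optimised at B3LYP-D3(BJ)/def2-SVP, and the harmonic frequencies are computed on it at the same level; a zero-point-corrected energy holds the electronic energy and the zero-point energy of the harmonic vibrations.

In electronic energy the calculation gives 18.0 kcal/mol for the cyanomethyl member and 13.8 kcal/mol for the trifluoromethoxy member, a gap of 4.2 kcal/mol with the trifluoromethoxy member as the lower.

The cyanomethyl member comes to a barrier of 17.2 kcal/mol in the zero-point-corrected energy, the trifluoromethoxy member to one of 13.2 kcal/mol, a gap of 4.0 kcal/mol with the trifluoromethoxy member as the lower.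

Between electronic energy and the zero-point-corrected energy the two barriers move by -0.8 kcal/mol (the cyanomethyl member) and -0.6 kcal/mol (the trifluoromethoxy member); with its sign, as the trifluoromethoxy member's barrier less the cyanomethyl member's, the gap reads -4.2 kcal/mol and then -4.0 kcal/mol: a move of 0.2 kcal/mol.

Among 311 counted pairs that 235 reactions of the class form, 0.6 kcal/mol is the median size of a barrier's move and 0.2 kcal/mol that of a gap's; eight of ten gaps move by 0.3 kcal/mol or less; the order that is called in electronic energy, in 175 pairs, stands in the zero-point-corrected energy in 168, is turned round in none and is too close to call in 7; the count holds this pair too.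

Should a further pair of this class come up, the gap in the zero-point-corrected energy is usually found within 0.3 kcal/mol of the gap in electronic energy; a single barrier is another matter: its median move, 0.6 kcal/mol, is at least twice the gap's, 0.2 kcal/mol; what is counted is how the change of the kind of energy carries through a pair, not the error of the harmonic treatment.

This pair's gap moves by 0.2 kcal/mol, within the 0.3 kcal/mol that eight of ten keep; the order of the two holds, with the trifluoromethoxy member the lower in electronic energy as in the zero-point-corrected energy.

How often such an estimate holds was counted on some computed cases of the class; for further cases it may hold less often.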